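Which groups sit on the reacting atoms of `FC(F)[C:4]#[N+:5][S-:3].c1csc([CH:7]=[O:6])c1>>FC(F)[C:4]1=[N:5][S:3][O:6][C@H:7]1c1cccs1`? On the left, C4 carries a difluoromethyl group and a triple bond to N5. N5 has a formal positive charge and is bonded to S3, which has a formal negative charge. The other molecule is an aldehyde of thiophene. Its aldehyde carbon, C7, bears one hydrogen, a double bond to O6 and the thiophene ring, attached at the ring carbon next to sulfur.

As drawn, from left to right, this step is a 1,3-dipolar cycloaddition of a nitrile sulfide to a carbonyl group. This way round is one of two ways in which these two partners could add; calculation alone does not settle which way such partners take in an experiment.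

Which bonds are new on the product side? C4-C7 forms and S3-O6 forms. No drawn bond breaks.

What becomes of the multiple bonds at these atoms? C7-O6 drops to a single bond. C4-N5 is drawn triple on the left and double on the right. The formal charges on N5 and S3 are gone from the product.

What does the product look like? C4, N5, S3, O6 and C7 make up a five-membered ring, `FC(F)[C:4]1=[N:5][S:3][O:6][C@H:7]1c1cccs1`. The difluoromethyl group stands on C4. C7 bears the thiophene ring and one hydrogen, and it is drawn with a defined configuration.

Reaction energies are differences between the separate, relaxed molecules of the two sides; electronic energies in the gas phase are used throughout; both levels are run on one set of geometries, from B3LYP-D3(BJ)/def2-SVP.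

From B3LYP-D3(BJ)/def2-SVP to B3LYP-D3(BJ)/def2-TZVP this step's reaction energy goes from -17.4 kcal/mol to -18.1 kcal/mol: the reaction energy shifts by -0.7 kcal/mol.

For this class (63 counted steps), the same change of level shifts the reaction energy by +2.9 kcal/mol in the median, by +2.2 kcal/mol to +3.5 kcal/mol in eight of ten; not among those counted, this step lies under that span.

For a further step of this class, add 2.9 kcal/mol to its reaction energy at B3LYP-D3(BJ)/def2-SVP to estimate the one at B3LYP-D3(BJ)/def2-TZVP, allowing 0.7 kcal/mol, that span's farthest reach from its median; it is the shift's spread that the margin measures: how near either level comes to the true value is another matter.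

On this step: -17.4 kcal/mol plus 2.9 kcal/mol gives -14.5 kcal/mol; the value computed at B3LYP-D3(BJ)/def2-TZVP is -18.1 kcal/mol, a gap of 3.6 kcal/mol, outside the margin. For steps of this kind the more reliable ωB97M-V/def2-TZVP puts the reaction energy about 11 kcal/mol lower than B3LYP-D3(BJ)/def2-TZVP does, which would make it about -29 kcal/mol for this step.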